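What sits at the reacting atoms in `CC1(C#N)C[C:9](=[O+:6][O-:7])C1>>CC1(C#N)C[C:9]2(C1)[O:6][O:7]2`?

The step drawn here, read from left to right, is a closure of a carbonyl oxide to a dioxirane.

What is the molecule on the left? It is `CC1(C#N)C[C:9](=[O+:6][O-:7])C1`, built on a four-membered carbon ring. C9 belongs to that ring, and the ring carbon that has no bond to C9 bears a methyl group and a cyano group.

What stands on C9 outside the ring? A chain of two oxygens. O6, the inner one, is double-bonded to C9 and carries a formal positive charge. O7, the terminal one, carries a formal negative charge.

What is the molecule on the right? It is `CC1(C#N)C[C:9]2(C1)[O:6][O:7]2`, which has a three-membered ring of one carbon and two oxygens beside its four-membered carbon ring. C9 is the one atom that the two rings share.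

Which bonds change? C9-O7 forms. C9-O6 drops to a single bond. No bond breaks as drawn, and the product carries neither formal charge.

In this class one molecule becomes another; the level is B3LYP-D3(BJ)/def2-SVP in the gas phase, for geometries and harmonic frequencies too; the two reaction energies told here are taken between the reactant and the product, each at its lowest located minimum, as the product side's energy less the reactant side's; free energies are for ideal gases at 298.15 K, each species at 1 atm; the entropy term of a correction is minus that temperature times the change of entropy, so a loss of entropy gives it a plus sign.

In electronic energy the reaction energy is -22.9 kcal/mol, in free energy -21.7 kcal/mol: this step's correction comes to +1.2 kcal/mol.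

The number of molecules stays the same, so translation and nearly all rotation carry over: the entropy term alone comes to +0.7 kcal/mol; zero-point energy and thermal enthalpy account for the other +0.5 kcal/mol of the correction.

Over all 17,607 computed steps in which one molecule becomes another, whatever their class, none larger than 26 non-hydrogen atoms, the corrections have their median at +0.1 kcal/mol; -1.6 kcal/mol to +3.1 kcal/mol holds four in five; for any such step of a class not counted here the rule by the count of molecules lets the electronic reaction energy stand as the estimate; margin 3.0 kcal/mol.

Within the class, over 32 counted steps, the correction has its median at +1.1 kcal/mol; +0.3 kcal/mol to +1.6 kcal/mol holds four of five; this step's own correction lies inside that range.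

The class's own rule puts the reaction energy in free energy of a further step of the class at its electronic reaction energy plus 1.1 kcal/mol, margin 0.8 kcal/mol (that range's widest reach from the median: at least four in five of the counted corrections are inside that margin); it is the correction's spread that the margin measures: how accurate the reaction energy is at this level is another matter; the class's margin, 0.8 kcal/mol, is more than half of its median correction's 1.1 kcal/mol: the class's rule tells the sign of the correction rather than its size.

Here the rule by the count of molecules leaves -22.9 kcal/mol as it stands, and the calculation gives -21.7 kcal/mol: a gap of 1.2 kcal/mol, inside that rule's margin of 3.0 kcal/mol.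

By the class's rule the estimate is -22.9 kcal/mol plus 1.1 kcal/mol, or -21.8 kcal/mol: a gap of 0.1 kcal/mol to the computed -21.7 kcal/mol, inside that rule's margin of 0.8 kcal/mol; of the two the class's rule lands nearer.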